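At the reactant end of the path stands `C[Si](C)(C)/[CH:1]=[CH:6]\[CH2:9][O:2][CH:4]=[CH2:3]`, with every bond still as drawn. A trimethylsilyl group sits on the alkene carbon C1, which is doubly bonded to C6. C6 carries the methylene carbon C9, and C9 is joined through the ether oxygen O2 to a vinyl group made of C4 and the terminal methylene C3. The product is `C[Si](C)(C)[C@@H:1]([CH2:3][CH:4]=[O:2])[CH:6]=[CH2:9]`, an aldehyde in which C1 has become a stereocentre that bears the silyl group, a vinyl group and the chain leading to the carbonyl carbon.

Setting the two structures side by side gives the list of changes. C3-C1 forms. O2-C9 breaks. C4-O2 rises to a double bond, which is the carbonyl group of the product, and C9-C6 rises to a double bond, which is the new terminal alkene. C3-C4 drops to a single bond, and C6-C1 drops to a single bond. The six reacting atoms C1, C6, C9, O2, C4 and C3 make up a ring of six atoms at the transition state, and in the optimised structure this ring has the boat shape.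

The drawn structures leave three things open. How high does the energy stand along the way? Where on the path does the transition state lie? Do the carbon-carbon bond and the carbon-oxygen bond change together, or one after the other?

Any answer needs conventions. For the energies, the level is B3LYP-D3(BJ)/def2-SVP in the gas phase and the energies are given in electronic energy, unless something else is named; a barrier is counted from the minimum at the reactant end of the path. For the bonds, the bond orders are of Wiberg's kind, in the IAO basis and the charges are IAO charges.

The place to begin looking is the start of the stretch, and the things to look at are the gap between the two carbon termini and the state of the ether bond at C9. In the calculation, 3% into the stretch of the path in which the bonds change, the electronic energy at B3LYP-D3(BJ)/def2-SVP in the gas phase stands at 18.3 kcal/mol above the minimum at the reactant end of the path; C3-C1 is 2.80 Å long (bond order 0.03), O2-C9 is 1.51 Å long (0.85).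

The next thing to look for is the top of the profile. On the computed path, the transition state comes at 38% of the stretch of the path in which the bonds change. The climb to it comes out as a 31.4 kcal/mol barrier in electronic energy above the minimum at the reactant end of the path at B3LYP-D3(BJ)/def2-SVP in the gas phase. A single-point energy on the same geometries yields a 37.4 kcal/mol barrier in electronic energy above the minimum at the reactant end of the path at ωB97M-V/def2-TZVP//B3LYP-D3(BJ)/def2-SVP in the gas phase.

Beyond the saddle point the same two distances are worth a second reading, along with the bond orders that go with them. There, 52% into the stretch of the path in which the bonds change, the electronic energy at B3LYP-D3(BJ)/def2-SVP in the gas phase stands at 29.2 kcal/mol above the minimum at the reactant end of the path; C3-C1 is 2.34 Å long (bond order 0.44), O2-C9 is 2.13 Å long (0.22).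

The question of sequence remains, and it concerns the one bond that is made and the one bond that is lost. How do the two share the path? The bond orders followed from point to point settle it: along the path O2-C9 changes before C3-C1.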